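Note to self, for later: start at the reactant end of the path, with every bond still as drawn on the left. The whole step: `CC(=O)[C:9]#[N+:5][S-:8].c1coc([CH:4]=[O:1])n1>>CC(=O)[C:9]1=[N:5][S:8][C@H:4](c2ncco2)[O:1]1`.

One partner is `CC(=O)[C:9]#[N+:5][S-:8]`. C9 carries an acetyl group and is triple-bonded to N5; N5 bears the plus charge and S8, bound to N5, bears the minus charge. The other partner is `[O:1]=[CH:4]c1ncco1`, an aldehyde: C4 holds its one hydrogen, a double bond to O1 and the oxazole ring.

As drawn, from left to right, this step is a 1,3-dipolar cycloaddition of a nitrile sulfide to a carbonyl group.

Now the drawing, bond by bond. Two bonds form, C9-O1 and S8-C4. The product is `CC(=O)[C:9]1=[N:5][S:8][C@H:4](c2ncco2)[O:1]1`, which holds a new five-membered ring. Its members, in turn, are C9, N5, S8, C4 and O1. C9-N5 is a triple bond on the left and a double bond on the right. O1-C4 drops to a single bond. On the right, N5 and S8 carry no formal charge, and C4 is drawn as a stereocentre with four different groups: its hydrogen, S8, O1 and the oxazole ring. The acetyl group and the oxazole ring are drawn alike on both sides.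

Two conventions for these notes. For energies, unless something else is named, an energy here is an electronic energy at B3LYP-D3(BJ)/def2-SVP in the gas phase, and a barrier is counted from the complex of the two partners. For bonds, the charges are IAO charges and the bond orders are of Wiberg's kind, in the IAO basis.

The atoms to watch are C9 and O1, then S8 and C4. 3% into the stretch of the path in which the bonds change, the electronic energy at B3LYP-D3(BJ)/def2-SVP in the gas phase stands at 3.2 kcal/mol above the complex of the two partners; C9-O1 is 2.47 Å long (bond order 0.05), S8-C4 is 2.92 Å long (0.09).

Where does the transition state lie? The transition state comes at 46% of the stretch of the path in which the bonds change.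

How high is the climb to it? The calculation arrives at a barrier of 10.2 kcal/mol in electronic energy above the complex of the two partners at B3LYP-D3(BJ)/def2-SVP in the gas phase. Beside it stands a barrier of 10.7 kcal/mol in electronic energy above the complex of the two partners at ωB97M-V/def2-TZVP//B3LYP-D3(BJ)/def2-SVP in the gas phase.

How far have the two forming bonds changed at the transition state? The two forming bonds have made 34% of their change in bond order at the transition state, on average: by that measure (under 40% early, over 60% late) it is early; where it lies on the way, in per cent of the stretch, is another measure. The path runs in one stage.

Now the far side of the transition state. The labels to read are C9-O1 and S8-C4 again. 96% into the stretch of the path in which the bonds change, the electronic energy at B3LYP-D3(BJ)/def2-SVP in the gas phase stands at 13.2 kcal/mol below the complex of the two partners; C9-O1 is 1.39 Å long (bond order 0.97), S8-C4 is 2.08 Å long (0.81). At 96% of that stretch the path is not yet at its end: the energy there lies 4.6 kcal/mol above the minimum at the product end of the path. The step comes out with a -17.8 kcal/mol reaction energy in electronic energy between the minima at the two ends of the path at B3LYP-D3(BJ)/def2-SVP in the gas phase. For steps of this kind the more reliable ωB97M-V/def2-TZVP puts the reaction energy about 13 kcal/mol lower than B3LYP-D3(BJ)/def2-SVP does, which would make it about -31 kcal/mol for this step.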